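The bonds at stake in `FC(F)(F)[C:8]#[N+:4][O-:7].C/[CH:5]=[CH:9]/C=O>>C[C@H:5]1[O:7][N:4]=[C:8](C(F)(F)F)[C@@H:9]1C=O` are these: C8-C9 forms, O7-C5 forms, and no bond breaks outright. C8-N4, a triple bond on the left, drops to a double bond, and C9-C5 drops to a single bond.

On the left stands a nitrile oxide. The trifluoromethyl group stands on C8, C8 is joined to N4, and N4 carries O7. As drawn, N4 bears the formal plus charge and O7 the formal minus charge, and the two ends of this three-atom unit are C8 and O7. The other partner is crotonaldehyde, drawn with its methyl group on C5, its aldehyde group on C9, and those two groups trans across the double bond.

Reading the product, O7 ends up on C5, the carbon with the methyl group, and C8 ends up on C9, the carbon with the aldehyde group. A five-membered ring closes, running C5, O7, N4, C8, C9 and back to C5. The trifluoromethyl group stays on C8, and C5 and C9 are drawn as stereocentres, each with its hydrogen and one substituent. O7-N4 is drawn as a single bond on both sides of the arrow, and the product as drawn carries no formal charges. Both new bonds belong to the same step, and at its saddle point C8, C9, C5, O7 and N4 form a ring of five atoms, with the aldehyde's carbonyl group s-cis to the reacting C9-C5 double bond. What does it cost to reach that saddle point?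

Each number in a solvent rests on single points at the gas-phase geometries, in electronic energy at B3LYP-D3(BJ)/def2-SVP, and is set against the gas phase; the barrier is counted from the complex of the two partners; up to 0.5 kcal/mol counts as about the same. The calculation gives this step a barrier of 13.8 kcal/mol in the gas phase. In acetonitrile the conductor-like model lowers the barrier by 1.5 kcal/mol and SMD lowers it by 1.5 kcal/mol. In toluene the conductor-like model lowers the barrier by 0.8 kcal/mol and SMD lowers it by 0.3 kcal/mol: the second counts as about the same as in the gas phase. Of the two solvents in the conductor-like model, acetonitrile gives the lower barrier, by 0.7 kcal/mol. By charge is meant the IAO charge. The labelled atoms are C8, N4 and O7 of the nitrile oxide and the alkene carbons C5 and C9 of crotonaldehyde, where C8-C9 and O7-C5 form, C8-N4 drops to a double bond and C9-C5 drops to a single bond. The labelled atoms bear 0.20 e less charge, whatever its sign, at the transition state than at the reactant end of the path. Of every 100 steps computed alike whose labelled atoms bear over 0.10 e less charge, signs aside, at the transition state, acetonitrile in the conductor-like model lowers the barrier in 31, leaves it about the same in 36 and raises it in 33: this step is one of the 31 with the lower barrier; in SMD acetonitrile lowers this step's barrier.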